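What does this step do to its atoms, and what barrier does it have?

Start with the drawn reaction and the groups at its reacting atoms: `C[C:1](=[O:10])[C:7](c1ccccn1)=[C:6]=[O:8].C1C[C:9](=[O:2])C1>>C[C:1]1=[C:7](c2ccccn2)[C:6](=[O:8])[O:2][C:9]2(CCC2)[O:10]1`. As drawn, from left to right, this step is a [4+2] cycloaddition of an alpha-oxoketene with a carbonyl compound to a 1,3-dioxin-4-one.

The alpha-oxoketene, `C[C:1](=[O:10])[C:7](=[C:6]=[O:8])c1ccccn1`, holds a chain of three carbons, C1, C7 and C6. C1 bears a methyl group and the carbonyl oxygen O10. C7, the central carbon of this chain, bears a pyridine ring, attached through the ring carbon next to the ring nitrogen, and is double-bonded to C6. C6 is the ketene carbon: it has double bonds to C7 and to O8 and carries no other group. The carbonyl compound, `[O:2]=[C:9]1CCC1`, is cyclobutanone. Its carbonyl carbon C9 stands in a four-membered ring between two methylene groups and carries the oxygen O2.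

Two bonds form, and each joins one molecule to the other. O10-C9 forms between the oxygen of the acetyl carbonyl and the carbonyl carbon of cyclobutanone. C6-O2 forms between the ketene carbon and the cyclobutanone oxygen. Within the molecules, O10-C1 drops to a single bond, C1-C7 rises to a double bond, C7-C6 drops to a single bond, and C9-O2 drops to a single bond.

The product, `C[C:1]1=[C:7](c2ccccn2)[C:6](=[O:8])[O:2][C:9]2(CCC2)[O:10]1`, has a new six-membered ring of C1, C7, C6, O2, C9 and O10. C9 now bears the two ring oxygens O2 and O10 and is shared with the four-membered ring of cyclobutanone. C1 bears the methyl group and C7 the pyridine ring on the new carbon-carbon double bond, and C6 bears O8 as a carbonyl oxygen.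

Barriers from the separated molecules, in electronic energy, in the gas phase, on geometries optimised at B3LYP-D3(BJ)/def2-SVP. The barrier of this step: 3.5 kcal/mol at B3LYP-D3(BJ)/def2-SVP; 6.9 kcal/mol at ωB97M-V/def2-TZVP; the move, +3.4 kcal/mol. In its class, 43 steps computed alike, the same change comes to +4.6 kcal/mol in the median and to between +3.7 kcal/mol and +5.6 kcal/mol in eight of ten: this step lies under the lower end of that span. What to allow for on a next step of this class computed alike: 1.0 kcal/mol around the barrier at B3LYP-D3(BJ)/def2-SVP with the class's median added, as in eight of ten or more of these steps. For this step the sum did not come within the allowance: 8.1 kcal/mol, 1.2 kcal/mol from its barrier at ωB97M-V/def2-TZVP.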